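`O=[C:5]([N:3]=[N+:9]=[N-:7])[C:4]1(c2ccccc2Cl)CCC1>>[N:7]#[N:9].O=[C:5]=[N:3][C:4]1(c2ccccc2Cl)CCC1`

`O=[C:5]([N:3]=[N+:9]=[N-:7])[C:4]1(C2OCCO2)CCC1>>[N:7]#[N:9].O=[C:5]=[N:3][C:4]1(C2OCCO2)CCC1`

The pair shown is made of two reactions of a single class: from left to right as drawn, a Curtius rearrangement each time.

The single change between the two structures is the group on C4: a 2-chlorophenyl group in the 2-chlorophenyl member, a 1,3-dioxolan-2-yl group in the 1,3-dioxolan-2-yl member. On the left-hand side of each reaction stands one molecule, an acyl azide. There C4 is a carbon of a four-membered ring and carries the group and the carbonyl carbon C5; C5 is bonded to N3, N3 to N9, and N9 to N7. On the right-hand side stand two molecules: dinitrogen, made of N7 and N9, and an isocyanate, in which N3 stands on C4 and C5 lies between N3 and the oxygen. Both members change the same bonds. C4-N3 forms. C4-C5 breaks, and N3-N9 breaks. C5-N3 rises to a double bond, and N9-N7 rises to a triple bond. In the 2-chlorophenyl member the group is joined to C4 through a carbon of a benzene ring, with the chlorine on the neighbouring ring carbon. In the 1,3-dioxolan-2-yl member it is joined through the carbon that lies between the two oxygens of a five-membered ring. On both sides of each reaction the group sits directly on C4, an atom whose bonds change: next to C5 on the left-hand side, next to N3 on the right-hand side.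

Neither kind of energy has structures of its own: structures and harmonic frequencies are those of B3LYP-D3(BJ)/def2-SVP; both reaction energies are defined alike: the difference between the separate, relaxed molecules of the two sides, with the left-hand side subtracted; which member has the lower, that is the more negative, reaction energy is said only for differences above 1.0 kcal/mol; what is compared throughout is the reaction energy at B3LYP-D3(BJ)/def2-SVP in the gas phase; in the free energies the temperature is 298.15 K and each molecule is an ideal gas at 1 atm; one molecule ends as two in both reactions: translation and rotation are gained at the cost of vibration, a gain of entropy that the free energy counts and the electronic energy does not.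

The 2-chlorophenyl member has a reaction energy of -44.2 kcal/mol in electronic energy, the 1,3-dioxolan-2-yl member one of -48.7 kcal/mol: a difference of 4.5 kcal/mol, and the 1,3-dioxolan-2-yl member lies lower.

The reaction energies in free energy are -57.4 kcal/mol (the 2-chlorophenyl member) and -61.1 kcal/mol (the 1,3-dioxolan-2-yl member); the 1,3-dioxolan-2-yl member's reaction energy is the lower of the two, by 3.7 kcal/mol.

Run the 1,3-dioxolan-2-yl member's reaction forwards and the 2-chlorophenyl member's backwards, on paper: the energy of that exchange is the 1,3-dioxolan-2-yl member's reaction energy less the 2-chlorophenyl member's.

From electronic energy to free energy, -13.2 kcal/mol is the shift of the 2-chlorophenyl member's reaction energy and -12.4 kcal/mol that of the 1,3-dioxolan-2-yl member's; the difference reads -4.5 kcal/mol in electronic energy and -3.7 kcal/mol in free energy and so changes by 0.8 kcal/mol.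

In this class, where 297 pairs of 203 reactions are counted, the median shift of a reaction energy is 12.7 kcal/mol in size, the median change of a difference 0.4 kcal/mol; eight in ten differences change by 0.8 kcal/mol or less; a lower member is named in electronic energy in 148 pairs; in free energy that member stays lower in 126, gives way in none, and the call is too close in 22; that count includes this pair.

Given a further pair from this class, the difference in electronic energy is kept as the estimate in free energy, with 0.8 kcal/mol either way covering eight cases out of ten; in 126 of the 148 ranked pairs the lower member stays the same; the 0.4 kcal/mol of a difference compares with 12.7 kcal/mol for a reaction energy on its own: at least double; the 0.8 kcal/mol reflects how the differences scatter, not how accurate the harmonic treatment is.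

Carried over unchanged, this pair's difference would be off by 0.8 kcal/mol, within the 0.8 kcal/mol allowed; and the 1,3-dioxolan-2-yl member keeps the lower reaction energy from electronic energy to free energy.

How often such an estimate holds was counted on some computed cases of the class; for further cases it may hold less often.

For steps of this kind the more reliable ωB97M-V/def2-TZVP puts the electronic reaction energy about 9 kcal/mol lower than B3LYP-D3(BJ)/def2-SVP does.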